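Which bonds change when the ring in this step gives up carbon dioxide, and what barrier does the step have? In `C[C:9]1=[C:8](C=O)[CH2:4][C:7](=O)[O:2][CH2:6]1>>C[C:9]([C:8](C=O)=[CH2:4])=[CH2:6].O=[C:7]=[O:2]`, a methyl group sits on C9 and a formyl group on C8, the two carbons of the ring double bond, and C7 carries the carbonyl oxygen of the ester group. As drawn, from left to right, this step is a retro-hetero-Diels-Alder loss of carbon dioxide from a 3,6-dihydro-2-pyranone to a diene. The reactant is a six-membered ring of five carbons and one oxygen. Going round it from the double bond, C8 is joined to the methylene carbon C4, C4 to the carbonyl carbon C7, C7 to the ring oxygen O2, O2 to the methylene carbon C6, and C6 back to C9. Besides its two hydrogens, C4 bears C8 and C7, and C6 bears O2 and C9. Each methylene carbon thus stands next to one end of the ring double bond and next to one end of the ester link. Two bonds of the ring break: C4-C7 and C6-O2. The ring comes apart into two molecules at these two places. C4-C8 rises to a double bond, C9-C6 rises to a double bond, and C8-C9 drops to a single bond. O2-C7 rises to a double bond. No hydrogen changes place, and the formyl and methyl groups stay on their carbons. The new molecule `[CH2:6]=[C:9](C)[C:8](=[CH2:4])C=O` is a diene with methylene ends at C4 and C6, and its inner carbons C8 and C9 bear the formyl and methyl groups. The other product, `O=[C:7]=[O:2]`, has C7 between two oxygens, each joined to it by a double bond. On geometries from B3LYP-D3(BJ)/def2-SVP throughout: electronic energies in the gas phase, with barriers from the reactant at its lowest located minimum. This step's barrier reads 45.7 kcal/mol at B3LYP/def2-SVP and 44.8 kcal/mol at B3LYP-D3(BJ)/def2-SVP, a move by -0.9 kcal/mol. That move has a median of -1.0 kcal/mol in its class (476 steps computed alike) and runs from -1.7 kcal/mol to -0.1 kcal/mol in eight of ten: this step lies inside that span. A next step of this class computed alike: its barrier at B3LYP/def2-SVP plus the class's median, give or take 0.9 kcal/mol, is what to expect at B3LYP-D3(BJ)/def2-SVP: it held in eight of ten or more of these steps. On this step itself 45.7 kcal/mol with the median added gives 44.7 kcal/mol, 0.1 kcal/mol from the 44.8 kcal/mol at B3LYP-D3(BJ)/def2-SVP: within that allowance.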